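What can be read off the drawing before any number is asked for? The reactant `FC(F)(F)O[C:7]1=[CH:3][CH:6]=[CH:9]C[CH2:5]1` is a six-membered carbon ring. A trifluoromethoxy group sits on C7. C7 is doubly bonded to C3, C3 is singly bonded to C6, and C6 is doubly bonded to C9. On the other side of C7 stands C5, a saturated carbon that carries H5. An unlabelled methylene carbon joins C5 to C9 and closes the ring. The product is `FC(F)(F)O[C:7]1=[CH:5]C[CH2:9][CH:6]=[CH:3]1`. In it the former H5 stands on C9. So H5-C5 breaks and H5-C9 forms. C5-C7 rises to a double bond and C3-C6 rises to a double bond. C7-C3 drops to a single bond and C6-C9 drops to a single bond. The trifluoromethoxy group stays on C7 throughout, on neither of the carbons that exchange the hydrogen.

What would one say from that alone? The forecaster reasoned that the hydrogen would pass from one end of a five-carbon array to the other while the double bonds shift. It reasoned that the ring should keep C5 and C9 close to each other. The forecaster thought a price would remain all the same, because the old bond to hydrogen would have to be given up largely while the new one would be only partly made. The forecaster assumed that the substituent would disturb the barrier only slightly, since it would remain on a diene carbon on both sides. Reactant and product should then be close in energy, so the forecaster expected a central transition state. The two bonds to H5 were expected to change together, and the path was expected to run in one stage.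

Before checking any of this, what do the words mean? For bonds and charges, charges are IAO charges and bond orders are Wiberg bond orders in the IAO basis. For energies, unless something else is named, an energy here is an electronic energy at B3LYP-D3(BJ)/def2-SVP in the gas phase, and a barrier is counted from the minimum at the reactant end of the path.

Where does H5 stand near the reactant end of the path? There, at 7% of the stretch of the path in which the bonds change the electronic energy at B3LYP-D3(BJ)/def2-SVP in the gas phase is 21.2 kcal/mol above the minimum at the reactant end of the path, with H5-C9 at 2.00 Å (bond order 0.05), H5-C5 at 1.13 Å (0.85).

Where does the top of the path lie? In the calculation, the transition state comes at 50% of the stretch of the path in which the bonds change. On that question of position, the blind forecast that the transition state would be central holds: judged by how far the bond changes have come, the transition state is central.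

How high is it? The path's own top corresponds to a barrier in electronic energy above the minimum at the reactant end of the path at B3LYP-D3(BJ)/def2-SVP in the gas phase that comes to 44.5 kcal/mol. A second energy on the same geometries yields a barrier in electronic energy above the minimum at the reactant end of the path at ωB97M-V/def2-TZVP//B3LYP-D3(BJ)/def2-SVP in the gas phase that comes to 46.1 kcal/mol. The blind forecast of 38.0 kcal/mol for the barrier in electronic energy above the minimum at the reactant end of the path at B3LYP-D3(BJ)/def2-SVP in the gas phase came out 6.5 kcal/mol too low.

What has to be known next is the sequence of the two bonds to H5. For the breaking bond, H5-C5 is half changed at 48% of the stretch of the path in which the bonds change, and for the forming one, H5-C9 is half changed at 52% of that stretch. As to their order, the blind forecast that the two bonds would change together along the path holds: along the path H5-C5 and H5-C9 change together.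

Is there any pause on the way? The forecast that the path would run in one stage holds: the path has a single stage.

Where, finally, is H5 close to the product end? Here at 93% of the stretch of the path in which the bonds change the electronic energy at B3LYP-D3(BJ)/def2-SVP in the gas phase is 22.0 kcal/mol above the minimum at the reactant end of the path, with H5-C9 at 1.13 Å (bond order 0.85), H5-C5 at 2.01 Å (0.05).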